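Study notes, structures first. In `CC(C)(C)Oc1cccc[n:1]1` a tert-butoxy group stands on the ring carbon next to N1. The other molecule, `[CH2:7]1[O:5][O:9]1`, is a three-membered ring of one carbon and two oxygens. C7 carries only hydrogens.

The step as drawn: `CC(C)(C)Oc1cccc[n:1]1.[CH2:7]1[O:5][O:9]1>>CC(C)(C)Oc1cccc[n+:1]1[O-:5].[CH2:7]=[O:9]`.

The step drawn here, read from left to right, is an oxidation of a pyridine at nitrogen to its N-oxide by a dioxirane.

N1-O5 forms, while O5-O9 and O5-C7 break. O9-C7 rises to a double bond, and O5 stays on the ring nitrogen.

From the structures alone, the forecaster pictured N1 attacking O5 along the line of O5-O9. The forecaster reasoned that the alkoxy group would mildly reduce the basicity of the nitrogen lone pair. The tert-butyl group should also have to clear the incoming oxidant, and that should raise the barrier modestly. The forecaster argued that the parent oxidant is very strong and open to attack, so the barrier should stay low.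

For the overall energy, the forecaster expected a strongly downhill step from trading the peroxide ring for a carbon-oxygen double bond. It reasoned that the nitrogen-oxygen bond is weaker than a carbon-oxygen bond in an epoxide, so the step should release somewhat less than an alkene epoxidation by the same oxidant would. The alkoxy group was thought to trim that figure slightly.

Now for numbers, with the convention fixed once: the setting, unless another is named: electronic energy, ωB97M-V/def2-TZVP//B3LYP-D3(BJ)/def2-SVP, the gas phase, with a barrier measured from the separated molecules.

The calculation places the saddle point at a 22.5 kcal/mol barrier in electronic energy above the separated molecules at ωB97M-V/def2-TZVP//B3LYP-D3(BJ)/def2-SVP in the gas phase.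

The blind forecast of 13.0 kcal/mol for the barrier in electronic energy above the separated molecules at ωB97M-V/def2-TZVP//B3LYP-D3(BJ)/def2-SVP in the gas phase was 9.5 kcal/mol too low.

So where does the count begin? The complex offers a second starting point, and from there the saddle point stands at a 24.7 kcal/mol barrier in electronic energy above the complex of the two partners at ωB97M-V/def2-TZVP//B3LYP-D3(BJ)/def2-SVP in the gas phase.

Counted from the complex of the two partners the barrier in electronic energy at B3LYP-D3(BJ)/def2-SVP in the gas phase is 4.7 kcal/mol higher than counted from the separated molecules. Keep basis-set superposition in mind: with a double-zeta basis, partners that sit close use each other's basis functions, so the complex and the saddle point both come out a few kcal/mol too low relative to the separated molecules.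

Next question: what do other levels make of the same geometries?

One set of structures, the saddle point and the minima on both sides as optimised at B3LYP-D3(BJ)/def2-SVP, gives a barrier in electronic energy above the separated molecules in the gas phase of 10.0 kcal/mol at B3LYP-D3(BJ)/def2-SVP, 12.5 kcal/mol at B3LYP-D3(BJ)/def2-TZVP, 24.4 kcal/mol at M06-2X/6-31G(d), 14.5 kcal/mol at PBE0-D3(BJ)/def2-SVP and 22.5 kcal/mol at ωB97M-V/def2-TZVP.

Each shift against the geometry's own level deserves a line. With B3LYP-D3(BJ)/def2-SVP as the reference, B3LYP-D3(BJ)/def2-TZVP//B3LYP-D3(BJ)/def2-SVP gives a barrier, counted from the separated molecules, that is 2.5 kcal/mol higher, in electronic energy in the gas phase. With B3LYP-D3(BJ)/def2-SVP as the reference, PBE0-D3(BJ)/def2-SVP//B3LYP-D3(BJ)/def2-SVP gives a barrier, counted from the separated molecules, that is 4.5 kcal/mol higher, in electronic energy in the gas phase. For the third comparison, with B3LYP-D3(BJ)/def2-SVP as the reference, M06-2X/6-31G(d)//B3LYP-D3(BJ)/def2-SVP gives a barrier, counted from the separated molecules, that is 14.4 kcal/mol higher, in electronic energy in the gas phase.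

Two solvents come last, each under two continuum models.

At B3LYP-D3(BJ)/def2-SVP, in electronic energy, a conductor-like polarizable continuum model of acetonitrile in place of the gas phase lowers the barrier, counted from the separated molecules, by 6.3 kcal/mol, and at B3LYP-D3(BJ)/def2-SVP, in electronic energy, the SMD (solvation model based on density) continuum model of acetonitrile in place of the gas phase lowers the barrier, counted from the separated molecules, by 3.9 kcal/mol.

At B3LYP-D3(BJ)/def2-SVP, in electronic energy, a conductor-like polarizable continuum model of toluene in place of the gas phase lowers the barrier, counted from the separated molecules, by 3.1 kcal/mol, and at B3LYP-D3(BJ)/def2-SVP, in electronic energy, the SMD (solvation model based on density) continuum model of toluene in place of the gas phase lowers the barrier, counted from the separated molecules, by 1.6 kcal/mol.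

That leaves where the step leads.

The path ends at a -24.6 kcal/mol reaction energy in electronic energy between the minima at the two ends of the path at ωB97M-V/def2-TZVP//B3LYP-D3(BJ)/def2-SVP in the gas phase.

The optimisation level has a -31.7 kcal/mol reaction energy in electronic energy between the minima at the two ends of the path at B3LYP-D3(BJ)/def2-SVP in the gas phase.

The separate molecules come to a -20.7 kcal/mol reaction energy in electronic energy between the separate, relaxed molecules of the two sides at ωB97M-V/def2-TZVP//B3LYP-D3(BJ)/def2-SVP in the gas phase.

The blind forecast of -48.0 kcal/mol for the reaction energy in electronic energy between the separate, relaxed molecules of the two sides at ωB97M-V/def2-TZVP//B3LYP-D3(BJ)/def2-SVP in the gas phase was 27.3 kcal/mol too low.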